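What exactly changes between the two sides of this step?

Read the groups off the drawing: `CCC[CH2:1][CH2:2][S@:3](C)=[O:5]>>CCC[CH:1]=[CH2:2].C[S:3][OH:5]`. As drawn, from left to right, this step is a sulfoxide syn elimination. On the left stands a single molecule, `CCC[CH2:1][CH2:2][S@:3](C)=[O:5]`. Its sulfur S3 carries a methyl group, the oxygen O5 and the methylene carbon C2, and it is a stereocentre as drawn. C2 is bonded to C1, a second methylene carbon, which carries the propyl chain and the hydrogen H1. On the right stand two molecules. One is the alkene `[CH2:2]=[CH:1]CCC`, where C1 bears the propyl chain and C2 is the methylene end. The other is `C[S:3][OH:5]`, methanesulfenic acid, where S3 holds the methyl group and O5, and O5 bears the former H1. H1 passes from C1 to O5: H1-O5 is the new bond, and H1-C1 is lost. C2-S3 is lost as well, C1-C2 rises to a double bond, and S3-O5 drops to a single bond.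

A reaction energy is the difference between the separate, relaxed molecules of the two sides; the geometries come from B3LYP-D3(BJ)/def2-SVP and stay the same at both levels; all energies are electronic energies in the gas phase. This step's reaction energy is 12.5 kcal/mol at B3LYP-D3(BJ)/def2-SVP and 17.7 kcal/mol at ωB97M-V/def2-TZVP, a shift of +5.2 kcal/mol. Over 87 counted steps of this class, the shift has a median of +6.2 kcal/mol, eight of ten from +4.6 kcal/mol to +7.3 kcal/mol; among those counted, this step lies inside that span. On a further step of the class, the estimate of the reaction energy at ωB97M-V/def2-TZVP is the value at B3LYP-D3(BJ)/def2-SVP plus 6.2 kcal/mol; 1.6 kcal/mol is the margin (how far that span reaches from its median); what the margin covers is the shift's spread among the counted steps, not the error of either level. For this step the rule yields 12.5 kcal/mol plus 6.2 kcal/mol, that is 18.7 kcal/mol; the calculation at ωB97M-V/def2-TZVP has 17.7 kcal/mol; the difference, 1.0 kcal/mol, is inside the margin.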